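`O=[C:9](CCO)[O:5][CH3:4]`

With C9-H4 to make and C4-H4 and O5-C9 to break in `O=[C:9](CCO)[O:5][CH3:4]>>[O:5]=[CH2:4].O=[CH:9]CCO`, what separates the barrier of this step computed in two ways, where does the step stand in its class, and what allowance belongs to a next step of that class?

The class of this step gathers steps that start from one molecule, drawn from two public data sets and recomputed alike, in each of which, as here, a carbon-hydrogen bond forms, a carbon-hydrogen bond breaks, a carbon-oxygen bond breaks and a carbon-oxygen single bond becomes a double bond. Membership goes by the changing bonds and by which of them share an atom, not by what else the molecule bears; the largest member has 9 non-hydrogen atoms.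

The reactant `[CH3:4][O:5][C:9](=O)CCO` is an ester. C9 is its carbonyl carbon, and it bears the carbonyl oxygen, O5 and a chain of two methylene groups that ends in a hydroxyl group. O5 links C9 to C4, the carbon of the methyl group, and H4 is one of the three hydrogens on C4. H4 passes from C4 to C9: C4-H4 breaks and C9-H4 forms. O5-C9 breaks in the same step, and C4-O5 rises to a double bond. At the saddle point the reacting atoms C4, O5, C9 and H4 form a ring of four atoms. The one molecule gives two: `[CH2:4]=[O:5]`, formaldehyde, in which C4 bears two hydrogens and the double bond to O5, and `O=[CH:9]CCO`, an aldehyde, in which C9 now bears the former H4 in place of O5.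

Electronic energies in the gas phase, barriers from the minimum at the reactant end of the path; both levels on geometries from B3LYP-D3(BJ)/def2-SVP. 84.6 kcal/mol at M06-2X/def2-TZVP, 82.4 kcal/mol at ωB97M-V/def2-TZVP: this step's barrier moves by -2.2 kcal/mol between the two. Eight of ten of the 64 steps of its class computed alike show a move between -2.9 kcal/mol and -1.5 kcal/mol, with a median of -2.3 kcal/mol: this step lies inside that span. Take the barrier at M06-2X/def2-TZVP of a next step computed alike and add the median of its class; the barrier at ωB97M-V/def2-TZVP should lie within 0.8 kcal/mol of that: the sum lay that near in eight of ten or more of the steps counted. On this step itself the barrier at M06-2X/def2-TZVP lies 2.2 kcal/mol from the one at ωB97M-V/def2-TZVP; the median added brings it to 82.3 kcal/mol, 0.1 kcal/mol away: within the allowance. This step is one of the 64 steps counted.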